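Two groups sit at the reacting atoms of `C[B:5](C)[C@@H:9]1[CH:2]=[CH:7][CH:8]=[C:6]1C(F)(F)F>>C[B:5](C)[C@H:2]1[CH:9]=[C:6](C(F)(F)F)[CH:8]=[CH:7]1`: a dimethylboryl group on C9 and a trifluoromethyl group on C6, the ring neighbour of C9. The step drawn here, read from left to right, is a [1,5]-sigmatropic shift of a boryl group around a cyclopentadiene ring.

What is the reactant? It is a cyclopentadiene, `C[B:5](C)[C@@H:9]1[CH:2]=[CH:7][CH:8]=[C:6]1C(F)(F)F`, whose ring holds five carbon atoms. C9 is the one saturated ring carbon, and it carries boron B5 and one hydrogen. Its two ring neighbours are C2 and C6. C2 bears a hydrogen and is doubly bonded to C7; C6 bears the trifluoromethyl group and is doubly bonded to C8. C7 and C8, each with one hydrogen, are joined by a single bond. Boron carries two methyl groups and has three bonds in all.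

Which bonds change at boron? B5-C9 breaks and B5-C2 forms. The boron atom thus passes from C9 to its other ring neighbour, C2, and keeps both methyl groups.

Which bonds change in the ring? C2-C7 drops to a single bond, and so does C8-C6. C9-C6 rises to a double bond, and so does C7-C8.

What is new in the product? The product, `C[B:5](C)[C@@H:2]1[CH:7]=[CH:8][C:6](C(F)(F)F)=[CH:9]1`, is a new cyclopentadiene in which C2 is the saturated ring carbon, bearing B5 and its hydrogen. C9 now lies between the boron-bearing carbon and the carbon that bears the trifluoromethyl group.

Counted from the reactant at its lowest located minimum: electronic energies, gas phase, geometries from B3LYP-D3(BJ)/def2-SVP throughout. Between B3LYP-D3(BJ)/def2-SVP and ωB97M-V/def2-TZVP this step's barrier moves by -1.1 kcal/mol: from 6.6 kcal/mol to 5.5 kcal/mol. The 44 steps of its class computed alike show -1.2 kcal/mol in the median for that change, eight of ten between -2.3 kcal/mol and -0.5 kcal/mol: this step lies inside that span. For a next step of this class computed alike: add the class's median to the barrier at B3LYP-D3(BJ)/def2-SVP and allow for 1.1 kcal/mol: in eight of ten or more of these steps the sum lay that near the barrier at ωB97M-V/def2-TZVP. This step's own sum, 5.4 kcal/mol, misses its barrier at ωB97M-V/def2-TZVP by 0.1 kcal/mol: within the allowance; without the median added the miss is 1.1 kcal/mol; this step is itself among the 44 steps counted.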